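`COC[C:5]#[N+:9][N-:2][C:6](C)=[O:4]`

C5-O4 has to be made, and N2-C6, C5-N9 and C6-O4 have to change order, in `COC[C:5]#[N+:9][N-:2][C:6](C)=[O:4]>>COC[c:5]1[n:9][n:2][c:6](C)[o:4]1`. As drawn, from left to right, this step is a ring closure of an N-acyl nitrile imine to a 1,3,4-oxadiazole. No bond is cut outright as drawn, no hydrogen moves and no atom leaves: one molecule goes in, one molecule comes out, and the two are isomers.

Start with the reactant, written as a chain. C5 carries a methoxymethyl group and is drawn with a triple bond to N9. N9 bears a formal positive charge. Its neighbour N2 bears a formal negative charge and is joined by a single bond to C6. C6 is the carbonyl carbon of an acetyl group: it carries a methyl group and a double bond to O4. Read from end to end, the chain runs C5, N9, N2, C6, O4, with a carbon at one end, an oxygen at the other, and the two formal charges on the neighbouring nitrogens between them. The methoxymethyl group and the methyl group stand aside as drawn: each stays on its carbon, and none of their bonds changes.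

C5-O4 forms and joins the two ends of the chain. N2-C6 rises to a double bond, and C6-O4 drops to a single bond. C5-N9, drawn triple in the reactant, is a ring bond of double-bond type in the product. What is new in the product is a five-membered ring with two adjacent nitrogens and one oxygen; C5 and C6 each bear their group on it, and the formal charges are gone from the drawing.

On geometries from B3LYP-D3(BJ)/def2-SVP throughout: electronic energies in the gas phase, with barriers from the reactant at its lowest located minimum. Between B3LYP-D3(BJ)/def2-SVP and B3LYP-D3(BJ)/def2-TZVP this step's barrier moves by -1.1 kcal/mol: from 6.7 kcal/mol to 5.6 kcal/mol. In its class, 97 steps computed alike, the same change comes to -0.2 kcal/mol in the median and to between -0.9 kcal/mol and -0.1 kcal/mol in eight of ten: this step lies under the lower end of that span. Between B3LYP-D3(BJ)/def2-SVP and B3LYP-D3(BJ)/def2-TZVP the class's median move is small, -0.2 kcal/mol: on a next step of this class computed alike it is the allowance that counts: 0.7 kcal/mol around the barrier at B3LYP-D3(BJ)/def2-SVP with the median added, as in eight of ten or more of these steps. For this step the sum is 6.5 kcal/mol and the barrier at B3LYP-D3(BJ)/def2-TZVP 5.6 kcal/mol: 0.9 kcal/mol apart, outside the allowance; with nothing added the two barriers lie 1.1 kcal/mol apart; this step is itself among the 97 steps counted.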